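Let us put the two reactants on the board, `[H]/N=[C:6]1\C[CH:7]1[OH:3]` and `O=[C:8]=[NH:5]`, with the product `[H]/N=[C:6](\C[CH:7]=[O:3])[C:8](=O)[NH2:5]` beside them. The forecaster's first thought would be that a small ring opens while a hydroxyl group hands its hydrogen to a neighbouring molecule. The forecaster reasoned that the product should lie well below the reactants. It reasoned that a carbonyl group would be gained, and that an amide next to the imine would be made as well. The forecaster argued that such a large release of energy should place the transition state early.

On the barrier, the forecaster thought that breaking a carbon-carbon single bond would cost something. It reasoned that C6 would be a poor nucleophile until that bond had given way. The forecaster assumed that the second reactant would have to bend as well. Against these costs, the forecaster judged that the imine on C6 should steady the negative character developing there, and that the lone pair on O3 should help to push the ring open. From this balance it guessed a barrier of middling height.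

On the geometry, the forecaster pictured N5 as a weak base until C8 had taken up electron density. It expected H3 to sit mostly on O3 at the saddle point, so that this bond would be stretched only slightly. The forecaster expected the new carbon-carbon contact to be long.

Before we look at any number, we read the drawings ourselves. In the first reactant C6 and C7 share a ring of three atoms, C6 carries the imine nitrogen, and C7 carries O3 with H3 on it. In the product C8-C6 is a new bond and N5-H3 is a new bond. C6-C7 breaks, and O3-H3 breaks. C7-O3 rises to a double bond, and C8-N5 drops to a single bond. At the saddle point the reacting atoms form a ring of six atoms.

The energies are electronic energies at B3LYP-D3/TZVP in the gas phase, each side as the set optimised it, each molecule on its own: the energies and the saddle point come from the RGD1 data set, which assigned the saddle point to this reaction with a trained classifier and reports no path followed from it at a DFT level. Ours are the bond orders (Wiberg, IAO basis) and the IAO charges, at B3LYP-D3(BJ)/def2-SVP on the set's geometries.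

We begin with the carbon-carbon contact between the two molecules, and the optimised saddle point has C8-C6 measuring 2.37 Å at the transition state. On that distance: the forecast of 2.10 Å for C8-C6 is 0.27 Å shorter than the calculated value. The bond order tells us how much of a bond this is, namely a C8-C6 bond order of 0.22.

Next we turn to the hydrogen between its two heteroatoms. The geometry shows O3-H3 measuring 1.28 Å and N5-H3 measuring 1.20 Å. The forecast of 1.08 Å for O3-H3 is 0.20 Å shorter than the calculated value. For the two sides of the transfer, O3-H3 and N5-H3 are about equally far along at the transition state. Set against the new carbon-carbon bond, O3-H3 is further along than C8-C6 at the transition state.

The ring bond is the remaining one that breaks, and we find C6-C7 measuring 1.82 Å at the transition state, along with a C6-C7 bond order of 0.54. The two bonds that only change their order show a C7-O3 bond order of 1.33 and a C8-N5 bond order of 1.56.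

How far has each of the four come? For the pair that forms, C8-C6 has made 24% of its change in bond order, and N5-H3 has made 59% of its change in bond order. For the pair that breaks, C6-C7 has made 44% of its change in bond order, and O3-H3 has made 59% of its change in bond order. Over all of them, the four forming and breaking bonds have made 47% of their change in bond order on average. As to where the saddle point sits between the two sides, the blind forecast that the transition state would be early does not hold: this is a central transition state.

Now the energies. The product side comes out with a reaction energy of -53.1 kcal/mol. Going back means facing a reverse barrier of 90.5 kcal/mol above the product. In the forward direction the calculation gives a 37.3 kcal/mol barrier above the separate reactants. For this height, the blind forecast of 31.0 kcal/mol for the barrier lies 6.3 kcal/mol under the calculated value.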